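The reacting atoms of `COC(=O)[c:1]1c(=O)o[cH:5][cH:6][cH:9]1.CS/[CH:2]=[CH:4]/C>>COC(=O)[C@@:1]12C(=O)O[C@@H:5]([CH:6]=[CH:9]1)[C@H:4](C)[C@H:2]2SC` carry their groups as follows: an ester group on C1, the ring oxygen on C5, a methylthio group on C2 and a methyl group on C4. As drawn, from left to right, this step is a Diels-Alder reaction of a 2-pyrone with an alkene. The pyrone, `COC(=O)[c:1]1[cH:9][cH:6][cH:5]oc1=O`, is a six-membered unsaturated lactone. Its ring runs from C1 through the lactone carbonyl carbon and the ring oxygen to C5, and on through C6 and C9 back to C1. C1 bears no hydrogen: beyond its two ring neighbours C9 and the lactone carbonyl carbon, it holds the ester group, and two carbonyl carbons are therefore attached to it. C5, C6 and C9 each bear one hydrogen. As drawn, the diene unit of the ring spans C1 to C5, with the double bonds C1-C9 and C6-C5 joined by the single bond C9-C6. The alkene, `C/[CH:4]=[CH:2]/SC`, has its double bond at C2-C4; C2 bears one hydrogen and the methylthio group, attached through sulfur, and C4 bears one hydrogen and the methyl group. Two bonds form: C1-C2 joins the ester-bearing carbon to the sulfur-bearing carbon, and C5-C4 joins the oxygen-bearing ring carbon to the methyl-bearing carbon. C1-C9, C6-C5 and C2-C4 each drop to a single bond, and C9-C6 rises to a double bond. The product, `COC(=O)[C@:1]12[CH:9]=[CH:6][C@H:5](OC1=O)[C@H:4](C)[C@H:2]2SC`, contains a new six-membered carbocycle of C1, C2, C4, C5, C6 and C9, bridged between C1 and C5 by the lactone unit, and C1 is now a quaternary carbon. Gas phase, electronic energies, barriers from the separated molecules; the geometries come from B3LYP-D3(BJ)/def2-SVP. -14.1 kcal/mol: by so much this step's barrier moves from B3LYP/def2-SVP, 23.2 kcal/mol, to B3LYP-D3(BJ)/def2-SVP, 9.1 kcal/mol. That move has a median of -12.5 kcal/mol in its class (36 steps computed alike) and runs from -13.9 kcal/mol to -11.0 kcal/mol in eight of ten: this step lies under the lower end of that span. Add the class's median to a barrier at B3LYP/def2-SVP: in eight of ten or more of these steps the sum lay within 1.5 kcal/mol of the barrier at B3LYP-D3(BJ)/def2-SVP; on a next step of the class allow for as much. On this step itself 23.2 kcal/mol with the median added gives 10.7 kcal/mol, 1.6 kcal/mol from the 9.1 kcal/mol at B3LYP-D3(BJ)/def2-SVP: outside that allowance; without the median added the miss is 14.1 kcal/mol; this step is one of the 36 steps counted.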